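Take the bonds in `FC(F)(F)[C:8](=[CH2:2])[CH-:6][N+:3]#[C:9]c1cccnc1>>FC(F)(F)[C:8]1=[CH:6][N:3]=[C:9](c2cccnc2)[CH2:2]1`. What has to be made? C9-C2 forms. What has to be broken? You find no bond drawn as breaking. The others shift: C8-C2 drops to a single bond, C6-C8 rises to a double bond, and C9-N3 is drawn triple on the left and double on the right. The product has a ring of five atoms.

As drawn, from left to right, this step is a 1,5-electrocyclisation of a C-vinyl nitrile ylide.

What sits on the reacting atoms? C8 carries the trifluoromethyl group, C9 carries the pyridine ring, C6 has one hydrogen, and C2 is a methylene end. The drawing puts the negative formal charge on C6 and the positive one on N3. So you have three questions to ask. How far has the new bond come at the transition state? Where do the other bonds stand there? How is charge placed at the two ends of C9-C2?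

The bond orders are of Wiberg's kind, in the IAO basis and the charges are IAO charges, at B3LYP-D3(BJ)/def2-SVP.

The optimised transition state has a single imaginary frequency of 362i cm-1 and a C9-C2 distance of 2.46 Å at the transition state. Set beside that stands a C9-C2 distance of 1.51 Å at the product end of the path. In the bond orders you see C9-C2 with a bond order of 0.32 at the transition state, and C9-C2 stands at 25% of its change in bond order. Along the carbon chain the structure has C8-C2 with a bond order of 1.54 and C6-C8 with a bond order of 1.31. Around the nitrogen it has C9-N3 with a bond order of 1.88 and C6-N3 with a bond order of 1.40. Where, then, does this point stand on the path? The saddle point is early, and the path has a single stage.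

Now the two ends of the new bond. C9 carries -0.04 e on C9 at the reactant end of the path and 0.04 e on C9 at the transition state. C2 carries -0.29 e on C2 at the reactant end of the path and -0.32 e on C2 at the transition state.

How high is the climb, and where does it end? Unless something else is named, an energy here is a free energy (low modes after Grimme, 1 atm) at ωB97M-V/def2-TZVP on geometries from B3LYP-D3(BJ)/def2-SVP in the gas phase and a barrier is counted from the reactant at its lowest located minimum. The calculation gives a 10.3 kcal/mol barrier in free energy (low modes after Grimme, 1 atm) above the reactant at its lowest located minimum at ωB97M-V/def2-TZVP//B3LYP-D3(BJ)/def2-SVP in the gas phase. The step closes with a -49.4 kcal/mol reaction energy in free energy (low modes after Grimme, 1 atm) between the reactant and the product, each at its lowest located minimum at ωB97M-V/def2-TZVP//B3LYP-D3(BJ)/def2-SVP in the gas phase.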